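The forecaster thought first of a four-membered ring ketone splitting across the ring into two closed-shell fragments. The drawn structures show what that means. The reactant `C[C:3]1(C)[C:6](=O)[C@H:4](C)[CH2:2]1` is a ring of four carbon atoms: C6 is the carbonyl carbon, C3 carries two methyl groups, C4 carries one methyl group and a hydrogen, and C2 is a methylene unit. C3-C6 breaks and C4-C2 breaks. C3-C2 rises to a double bond in the alkene `C=C(C)C`, and C4-C6 rises to a double bond in the ketene `CC=C=O`. The four reacting atoms are the four ring atoms themselves.

On the height of the barrier, the forecaster reasoned that two sigma bonds would be traded for two pi bonds, and that one of these would be the weak pi bond of a ketene. It reasoned that such a ring opening should demand high temperatures, so the barrier should be large. The forecaster argued that the methyl groups on C3 and C4 should stabilise the developing alkene and ketene ends, so that the guess should sit a little under the middle of its range.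

On the geometry, the forecaster pictured the usual pattern of a ketene adding to an alkene, read in reverse. The bond to the central ketene carbon was expected to stay the shorter one, and the bond between the alkene terminus and the ketene alpha carbon was expected to be the longer one. For this ring the forecaster inferred that C4-C2 should be the more stretched bond, and that C3-C6 should keep much of its bonding. The forecaster judged that an energy-consuming step with one bond essentially gone should have a transition state on the late side.

The calculation locates a saddle point with a single imaginary frequency of 361i cm-1. Both ring bonds start from ordinary single-bond lengths: the geometry has a C3-C6 distance of 1.54 Å at the reactant end of the path and a C4-C2 distance of 1.56 Å. At the saddle point the calculation gives 1.79 Å for C3-C6 and 2.52 Å for C4-C2 at the transition state. How much bonding remains at these distances is a matter of bond orders, and here the bond orders are of Wiberg's kind, in the IAO basis and the charges are IAO charges, at B3LYP-D3(BJ)/def2-SVP. By that measure, the bond order of C3-C6 at the transition state, 0.56, is larger than that of C4-C2, 0.29. The two bonds that become double bonds appear as C3-C2 with a bond order of 1.27 at the transition state and C4-C6 with a bond order of 1.39. Expressed as progress, C3-C6 has covered 40% of the way to its product bond order, while C4-C2 has covered 71% of the way to its product bond order. Averaged over both, the two breaking bonds have made 55% of their change in bond order on average, and the calculation assigns a synchronicity of 0.72 at the transition state. As for the sequence, along the path C4-C2 changes before C3-C6, and along the path the bonds change in one stage. The motion across the saddle point is distributed differently: C3-C6 makes up 88% of the stretching of the two breaking bonds in the imaginary mode. The charges at the ring atoms can be followed at the carbonyl carbon, which carries a charge of 0.38 e on C6 at the reactant end of the path and a charge of 0.31 e on C6 at the transition state.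

With the geometry settled, the question of energy can be put. A convention is needed: unless something else is named, an energy here is an electronic energy at M06-2X/def2-TZVP on geometries from B3LYP-D3(BJ)/def2-SVP in the gas phase, and a barrier is counted from the minimum at the reactant end of the path. The calculation gives a 52.6 kcal/mol barrier in electronic energy above the minimum at the reactant end of the path at M06-2X/def2-TZVP//B3LYP-D3(BJ)/def2-SVP in the gas phase. The separation into alkene and ketene comes with a reaction energy of 22.8 kcal/mol in electronic energy between the minima at the two ends of the path at M06-2X/def2-TZVP//B3LYP-D3(BJ)/def2-SVP in the gas phase. The dependence on the functional can be read from the same structure: on this one geometry the barrier in electronic energy above the minimum at the reactant end of the path in the gas phase comes to 50.2 kcal/mol at B3LYP-D3(BJ)/def2-SVP, 55.4 kcal/mol at ωB97M-V/def2-TZVP and 52.6 kcal/mol at M06-2X/def2-TZVP.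

The guesses can now be taken one at a time. On the energy, the blind forecast of 54.0 kcal/mol for the barrier in electronic energy above the minimum at the reactant end of the path at M06-2X/def2-TZVP//B3LYP-D3(BJ)/def2-SVP in the gas phase came out 1.4 kcal/mol too high, which counts as a hit. For the bond at the carbonyl carbon, the blind forecast of 1.90 Å for C3-C6 at the transition state came out 0.11 Å too long, which counts as a hit. For the bond across the ring from it, the forecast of 2.30 Å for C4-C2 came out 0.22 Å too short. On the place of the saddle point along the path, the blind forecast that the transition state would be late does not hold: the saddle point is central.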